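In `C1CC[CH:1]=[N+:2]([O-:6])C1.FC(F)(F)[C:8]#[N:3]>>FC(F)(F)[C:8]1=[N:3][C@H:1]2CCCC[N:2]2[O:6]1`, C1 carries one hydrogen and a ring methylene group and is double-bonded to N2, while N2 also bears O6 and a second ring methylene group; C8 carries a trifluoromethyl group and is triple-bonded to N3. The step drawn here, read from left to right, is a 1,3-dipolar cycloaddition of a nitrone to a nitrile. The first reactant, `[O-:6][N+:2]1=[CH:1]CCCC1`, is a six-membered ring of N2, C1 and four methylene carbons, with a formal positive charge on N2 and a formal negative charge on the exocyclic O6. The second reactant, `[N:3]#[C:8]C(F)(F)F`, is a nitrile in which the cyano carbon C8 is attached to the trifluoromethyl group. The product, `FC(F)(F)[C:8]1=[N:3][C@H:1]2CCCC[N:2]2[O:6]1`, is a neutral bicycle. Two bonds form: C1-N3 and O6-C8. No bond breaks as drawn. C1-N2 drops to a single bond, and N3-C8, triple on the reactant side, is a double bond on the product side. The atoms C1, N3, C8, O6 and N2 make up a five-membered ring, which shares C1-N2 with a six-membered ring. C1 is now a stereocentre, bonded to N2, N3, a ring methylene group and hydrogen, and C8 bears O6, N3 and the trifluoromethyl group. The energies are electronic, in the gas phase; one set of geometries, optimised at B3LYP-D3(BJ)/def2-SVP, serves both levels; by reaction energy is meant the difference between the separate, relaxed molecules of the two sides. At M06-2X/def2-TZVP this step's reaction energy is -34.2 kcal/mol; at ωB97M-V/def2-TZVP it is -35.8 kcal/mol: a shift of -1.6 kcal/mol. In this class, with 67 steps counted, the shift has its median at -1.9 kcal/mol; -2.5 kcal/mol to -1.3 kcal/mol holds eight of ten; this step is among those counted and lies inside that span. For a further step in this class, the reaction energy at ωB97M-V/def2-TZVP is estimated as the one at M06-2X/def2-TZVP less 1.9 kcal/mol; the margin is 0.6 kcal/mol (how far the span above reaches from its median); that margin is on the change of level alone. Applied to this step, the rule turns -34.2 kcal/mol into -36.1 kcal/mol (less 1.9 kcal/mol), where ωB97M-V/def2-TZVP gives -35.8 kcal/mol; 0.3 kcal/mol apart, inside the margin.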